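`CC(=O)[CH:4]=[N+:8]=[N-:7].CC(=O)[C:9](C)=[CH2:2]`

Five atoms make up the ring in which the bonds change at the saddle point: C4, N8 and N7 from the diazo ketone `CC(=O)[CH:4]=[N+:8]=[N-:7]`, and C2 and C9 from the enone `CC(=O)[C:9](C)=[CH2:2]`. C4 carries an acetyl group. C9 carries a methyl group and an acetyl group, and C2 is the methylene end of the alkene. C4-C9 forms and N7-C2 forms, and the outcome is `CC(=O)[C@@H:4]1[N:8]=[N:7][CH2:2][C@:9]1(C)C(C)=O`, a ring in which C4 and C9 sit side by side, each with its acetyl group. In the drawn structures C4-N8 drops to a single bond and C9-C2 drops to a single bond.

How high is the climb to this saddle point, and how does the number depend on the level that is asked? A word on conventions comes before any number: energies are given in electronic energy at B3LYP-D3(BJ)/def2-SVP in the gas phase, unless something else is named, and a barrier is counted from the separated molecules. The saddle point and the minima on both sides were optimised at that level, and every other level is a single point on those geometries.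

At the geometry's own level the calculation finds a 12.2 kcal/mol barrier in electronic energy above the separated molecules at B3LYP-D3(BJ)/def2-SVP in the gas phase. The ring closure comes with a reaction energy of -22.4 kcal/mol in electronic energy between the separate, relaxed molecules of the two sides at B3LYP-D3(BJ)/def2-SVP in the gas phase.

What do the other levels say of the same climb? Next in line is a 15.9 kcal/mol barrier in electronic energy above the separated molecules at M06-2X/6-311+G(d,p)//B3LYP-D3(BJ)/def2-SVP in the gas phase. As for the shift, set against B3LYP-D3(BJ)/def2-SVP, M06-2X/6-311+G(d,p)//B3LYP-D3(BJ)/def2-SVP raises the barrier, counted from the separated molecules, by 3.7 kcal/mol, both in electronic energy in the gas phase. This level also yields a reaction energy of -27.6 kcal/mol in electronic energy between the separate, relaxed molecules of the two sides at M06-2X/6-311+G(d,p)//B3LYP-D3(BJ)/def2-SVP in the gas phase.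

Then comes a 15.0 kcal/mol barrier in electronic energy above the separated molecules at PBE0-D3(BJ)/def2-TZVP//B3LYP-D3(BJ)/def2-SVP in the gas phase. Here, set against B3LYP-D3(BJ)/def2-SVP, PBE0-D3(BJ)/def2-TZVP//B3LYP-D3(BJ)/def2-SVP raises the barrier, counted from the separated molecules, by 2.8 kcal/mol, both in electronic energy in the gas phase.

The remaining three levels share a name and differ in basis set. The one that keeps the basis set of the geometry has a 15.3 kcal/mol barrier in electronic energy above the separated molecules at ωB97X-D/def2-SVP//B3LYP-D3(BJ)/def2-SVP in the gas phase. For that one, set against B3LYP-D3(BJ)/def2-SVP, ωB97X-D/def2-SVP//B3LYP-D3(BJ)/def2-SVP raises the barrier, counted from the separated molecules, by 3.1 kcal/mol, both in electronic energy in the gas phase. With the next basis set the computed value is a 16.9 kcal/mol barrier in electronic energy above the separated molecules at ωB97X-D/6-311+G(d,p)//B3LYP-D3(BJ)/def2-SVP in the gas phase. In this case, set against B3LYP-D3(BJ)/def2-SVP, ωB97X-D/6-311+G(d,p)//B3LYP-D3(BJ)/def2-SVP raises the barrier, counted from the separated molecules, by 4.6 kcal/mol, both in electronic energy in the gas phase. The third of them shows a 19.8 kcal/mol barrier in electronic energy above the separated molecules at ωB97X-D/def2-TZVP//B3LYP-D3(BJ)/def2-SVP in the gas phase. For this entry, set against B3LYP-D3(BJ)/def2-SVP, ωB97X-D/def2-TZVP//B3LYP-D3(BJ)/def2-SVP raises the barrier, counted from the separated molecules, by 7.5 kcal/mol, both in electronic energy in the gas phase.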